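A: Start with the drawn reactant, `[H]/N=C/[CH:2]([CH:3]=O)/[CH:1]=[CH:6]\C`. C2 is a saturated carbon with three carbon neighbours: the imine carbon, the formyl carbon C3, and the alkene carbon C1. C1 is doubly bonded to C6, and C6 bears a methyl group.

B: And the product?

A: `[H]/N=C/[CH:2]=[CH:1]/[CH:6](C)[CH:3]=O`. The formyl group now sits on C6, next to the methyl group. C2 is doubly bonded to C1 and still carries the imine carbon.

B: So the formyl carbon travels from one end of a three-carbon unit to the other. Name the bonds.

A: C3-C2 breaks. C6-C3 forms. C1-C2 rises to a double bond. C6-C1 drops to a single bond. The whole reaction is `[H]/N=C/[CH:2]([CH:3]=O)/[CH:1]=[CH:6]\C>>[H]/N=C/[CH:2]=[CH:1]/[CH:6](C)[CH:3]=O`.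

B: Which atoms make up the ring at the saddle point?

A: C3, C2, C1 and C6, so the reacting atoms form a ring of four.

B: Then my questions. Where on the path does the transition state lie? Do the old and the new bond to C3 change together or one after the other? How high is the climb?

A: Two conventions, then we walk. On the bonding measures, bond orders are Wiberg bond orders in the IAO basis and charges are IAO charges. On the energies, unless something else is named, an energy here is an electronic energy at B3LYP-D3(BJ)/def2-SVP in the gas phase, and a barrier is counted from the minimum at the reactant end of the path.

B: Begin at the reactant end. Where does C3 stand relative to C2 and to C6 there?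

A: In the calculation, at 3% of the stretch of the path in which the bonds change the electronic energy at B3LYP-D3(BJ)/def2-SVP in the gas phase is 13.8 kcal/mol above the minimum at the reactant end of the path, with C6-C3 at 2.59 Å (bond order 0.07), C3-C2 at 1.62 Å (0.87).

B: Now go on to the top. What I want to see there is the pair of distances from C3, one to the carbon it is leaving and one to the carbon it is joining.

A: At the summit of the computed profile, at 52% of that stretch the energy is 49.4 kcal/mol, with C6-C3 at 2.14 Å (bond order 0.35), C3-C2 at 2.18 Å (0.31).

B: Is that point the saddle itself?

A: Yes, the transition state comes at 52% of the stretch of the path in which the bonds change.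

B: And how is that position judged by the bonds?

A: Judged by how far the bond changes have come, the transition state is central.

B: The height, then, stated as a barrier.

A: The path's own level yields a barrier of 49.4 kcal/mol in electronic energy above the minimum at the reactant end of the path at B3LYP-D3(BJ)/def2-SVP in the gas phase.

B: Is there a second energy on the same geometries?

A: The single-point refinement comes out as a barrier of 55.0 kcal/mol in electronic energy above the minimum at the reactant end of the path at ωB97M-V/def2-TZVP//B3LYP-D3(BJ)/def2-SVP in the gas phase.

B: Does any intermediate interrupt the migration?

A: As for the form of the profile, the path has a single stage.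

B: That leaves the sequence of the two bonds to C3. Where does each one pass its midpoint?

A: C3-C2 reaches half of its change at 39% of the stretch of the path in which the bonds change.

B: And the new one?

A: C6-C3 reaches half of its change at 62% of that stretch.

B: And the order over the whole migration?

A: As for the sequence, along the path C6-C3 lags behind C3-C2.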